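On seeing `C1([C@H]([C@H]2[C@H](O)[C@@]3(C(=O)C=C[C@H]3[C@@H](C[C@H]2O)C)C)C[N:3](CCN1C)C)=O.c1c([CH2:7][Br:6])ccc(c1)F>>C[C@@H]1C[C@@H](O)[C@@H]([C@@H]2C[N@+:3](C)([CH2:7]c3ccc(F)cc3)CCN(C)C2=O)[C@H](O)[C@]2(C)C(=O)C=C[C@@H]12.[Br-:6]`, the forecaster thought of charge. It reasoned that two neutral partners would have to create a pair of opposite charges.

The step is an SN2 attack on an alkyl halide by a tertiary amine.

In the drawing, N3 is a ring nitrogen carrying a methyl group, and C7 is the methylene carbon between bromine and the fluorinated ring. N3-C7 forms and C7-Br6 breaks, so the product is a cation with N3 as its positive centre, and bromide leaves as the anion.

The forecaster reasoned that only the molecules themselves could steady that separation of charge, and that this would push the barrier up. Several features should pull the barrier down. C7 should be open to attack, and the ring on it should spread charge at a flattened transition state. Bromide should leave readily. The forecaster thought the two hydroxyl groups could reach the departing bromide and offset part of the penalty. The forecaster expected some cost at N3 from its branched neighbourhood. Contacts between the partners would also have to reorganise.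

For the geometry, the forecaster reasoned that the demand for charge separation would stretch C7-Br6 well beyond its normal length. It thought contact with the hydroxyl groups would let that bond break a little earlier. The forecaster expected N3-C7 to remain clearly longer than in the product, and the neighbourhood of N3 should keep the nitrogen somewhat distant from C7.

Both energies and geometries were produced by a neural network potential, OrbMol v2.

Barriers start from the partners' complex, in gas-phase free energy (298 K and 1 atm, low modes after Grimme), unless said otherwise.

How high is the step? For the reaction as drawn, the computation finds a barrier of 28.4 kcal/mol. The blind guess of 18.0 kcal/mol for the barrier turned out 10.4 kcal/mol too low. The path was followed from one starting conformer.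

Now the two changing bonds. Wiberg bond orders and charges stem from GFN2-xTB.

For the new bond, the optimised structures have an N3-C7 distance of 1.53 Å at the product end. Next comes an N3-C7 bond order of 0.34 in the transition state, beside N3-C7 of length 2.02 Å at the transition state. The forecast of 2.10 Å for N3-C7 ended up 0.08 Å too long.

On the bromine side, the calculation finds a C7-Br6 distance of 1.96 Å at the start of the path. The saddle point carries a C7-Br6 bond order of 0.45 in the transition structure and a C7-Br6 distance of 2.58 Å at the transition state. The guess of 2.48 Å for C7-Br6 turned out 0.10 Å too short. The potential was built to copy ωB97M-V/def2-TZVPD.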